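Reactant end of the path: two molecules, no bond yet between them. The step as drawn, left to right: `Cc1cccc([C:3]#[N+:5][S-:2])c1.CO[C:8]#[CH:6]>>CO[c:8]1[c:3](-c2cccc(C)c2)[n:5][s:2][cH:6]1`. As drawn, from left to right, this step is a 1,3-dipolar cycloaddition of a nitrile sulfide to an alkyne.

Reading the left side, C3 carries the benzene ring with the methyl group on it and is triple-bonded to N5; N5 bears the formal plus charge, and S2, bonded to N5, bears the formal minus charge. In the second molecule C8 carries the methoxy group, C6 carries a hydrogen, and a triple bond joins the two. On the right stands one five-membered ring with one nitrogen, one sulfur and three carbons. Going around it: C3, N5, S2, C6, C8, and back to C3. Two bonds form, C3-C8 and S2-C6. So the carbon with the aryl ring ends up joined to the carbon with the methoxy group, and the sulfur to the carbon with the hydrogen. C3-N5 and C8-C6 are triple bonds on the left and ring bonds on the right. Nitrogen and sulfur stay bonded to each other throughout. The methyl on the benzene ring and the methoxy group stay as they are in the drawing.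

Conventions for these notes: the level is B3LYP-D3(BJ)/def2-SVP in the gas phase and the energies are given in electronic energy, unless something else is named; a barrier is counted from the complex of the two partners. By bond order is meant the Wiberg bond order in the IAO basis, by charge the IAO charge.

Start with the atom pairs C3 with C8 and S2 with C6. 1% into the stretch of the path in which the bonds change, the electronic energy at B3LYP-D3(BJ)/def2-SVP in the gas phase stands at 13.1 kcal/mol above the complex of the two partners; C3-C8 is 2.63 Å long (bond order 0.06), S2-C6 is 2.92 Å long (0.07).

Where does the transition state lie on this path? The transition state comes at 22% of the stretch of the path in which the bonds change, and judged by how far the bond changes have come, the transition state is early.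

How high is that saddle point? The climb comes out as a barrier of 17.2 kcal/mol in electronic energy above the complex of the two partners at B3LYP-D3(BJ)/def2-SVP in the gas phase, next to a barrier of 19.7 kcal/mol in electronic energy above the complex of the two partners at ωB97M-V/def2-TZVP//B3LYP-D3(BJ)/def2-SVP in the gas phase.

Do C3-C8 and S2-C6 change together or one after the other? At the transition state, S2-C6 and C3-C8 are about equally far along. Bond by bond: C3-C8 reaches half of its change at 42% of the stretch of the path in which the bonds change, and S2-C6 reaches half of its change at 44% of that stretch.

Same atom pairs again, C3 with C8 and S2 with C6. 76% into the stretch of the path in which the bonds change, the electronic energy at B3LYP-D3(BJ)/def2-SVP in the gas phase stands at 37.5 kcal/mol below the complex of the two partners; C3-C8 is 1.56 Å long (bond order 1.02), S2-C6 is 2.19 Å long (0.93). At 76% of that stretch the path is not yet at its end: the energy there lies 39.1 kcal/mol above the minimum at the product end of the path. The calculation gives a reaction energy of -76.6 kcal/mol in electronic energy between the minima at the two ends of the path at B3LYP-D3(BJ)/def2-SVP in the gas phase. This step's reaction energy is better taken from ωB97M-V/def2-TZVP, which on the same geometries gives -84.4 kcal/mol.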